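The case pairs a three-atom partner, `[N-:5]=[N+:3]=[O:4]`, with an acrylate, `N#CCOC(=O)[CH:6]=[CH2:2]`. In the first, the central nitrogen N3 carries the formal positive charge and stands between the terminal nitrogen N5, which carries the formal negative charge, and the terminal oxygen O4. In the second, the alkene runs from the unsubstituted methylene end C2 to C6, and C6 bears the ester carbonyl carbon. The ester oxygen is joined through one methylene group to a cyano group, so the nitrile lies several bonds away from the reacting atoms.

The product `N#CCOC(=O)[C@@H:6]1[N:5]=[N:3][O:4][CH2:2]1` is a five-membered ring in which the ester group remains on C6. Reading the two sides against each other, O4-C2 forms and N5-C6 forms. The oxygen terminus is thereby joined to the methylene end, and the nitrogen terminus to the carbon that bears the ester. Within the alkene, C2-C6 drops to a single bond, and O4-N3 drops to a single bond as well. At the transition state the reacting atoms make up a ring of five atoms, and the acrylate has the s-cis shape.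

The drawn structures leave three matters open. Do the two new bonds change together or one after the other? Where on the path does the transition state lie? How high is the barrier?

Two conventions are needed for what comes next. For the energies, the level is B3LYP-D3(BJ)/def2-SVP in the gas phase and the energies are given in electronic energy, unless something else is named; a barrier is counted from the complex of the two partners. For the bonds, by bond order is meant the Wiberg bond order in the IAO basis, by charge the IAO charge.

The path is taken from the reactant end, and the quantities to look at are the two contacts between the partners, from oxygen to the methylene carbon and from nitrogen to the substituted carbon. In the calculation, at 5% of the stretch of the path in which the bonds change the electronic energy at B3LYP-D3(BJ)/def2-SVP in the gas phase is 13.5 kcal/mol above the complex of the two partners, with O4-C2 at 2.37 Å (bond order 0.07), N5-C6 at 2.49 Å (0.05).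

The next thing to look at is the same pair of contacts near the product end, where the ring atoms stand close to their final places. There, at 95% of that stretch the energy is 7.1 kcal/mol, with O4-C2 at 1.53 Å (bond order 0.86), N5-C6 at 1.63 Å (0.87).

On the sequence of the two ring-closing bonds, the computed bond orders show that along the path O4-C2 and N5-C6 change together. As for the location of the saddle point, the transition state lies at 50% of the stretch of the path in which the bonds change.

What remains is the height of the path at that place. The optimised saddle point corresponds to a 27.9 kcal/mol barrier in electronic energy above the complex of the two partners at B3LYP-D3(BJ)/def2-SVP in the gas phase. Single-point energies on the same geometries give a 30.8 kcal/mol barrier in electronic energy above the complex of the two partners at ωB97M-V/def2-TZVP//B3LYP-D3(BJ)/def2-SVP in the gas phase.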